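A: Take this step: `C(OCCc1c(c2C(=C)C(=Cc2[c:2]([O-:5])c1C)C)C)(=O)C.c1c(ccc(c1)[CH2:4][Br:9])F>>c1c(F)ccc(c1)[CH2:4][O:5][c:2]1c2C=C(C(c2c(c(c1C)CCOC(C)=O)C)=C)C.[Br-:9]`. The forecaster's first thought was that O5 should attack C4 while bromide left from the opposite side.

B: What happens here is a displacement of halide from an alkyl halide by an aryloxide. What did it weigh for the height of the barrier?

A: The forecaster reasoned that the attraction between the partners would not offset the barrier. It argued that the charge on O5 would spread into the ring and on into the five-membered ring. That should make the oxygen softer and less basic than a simple alkoxide, and it expected the barrier to go up somewhat on that account.

B: Did anything pull the other way?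

A: The forecaster thought the para-fluorophenyl ring would stabilise the transition state through overlap with the breaking and forming bonds. It judged the fluorine to have only a small net effect.

B: And the lengths of the two bonds?

A: The forecaster reasoned that bromide was a good leaving group and that the new ether bond would be strong. From that it expected a transition state somewhat early to central. It thought benzylic transition states tended to be fairly loose. It expected O5-C4 to stay well longer than in the product, and it expected C4-Br9 to be clearly stretched.

B: Now the calculation.

A: Both energies and geometries come from OrbMol v2, a neural network potential. Barriers start from the complex of both partners, in gas-phase electronic energy, if nothing else is said.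

B: How high is the climb?

A: The computation yields a barrier of 11.2 kcal/mol. The blind forecast of 10.0 kcal/mol for the barrier was 1.2 kcal/mol too low. The path was traced from a single starting conformer.

B: What does the saddle point look like?

A: GFN2-xTB supplied charges and Wiberg bond orders. The computed structure shows O5-C4 with a bond order of 0.27 in the transition structure, C4-Br9 with a bond order of 0.48 and C2-O5 with a bond order of 1.31.

B: Where does the charge sit?

A: The substrate has given up charge at the transition state, and the fluorobenzyl bromide has taken up charge at the saddle point.

B: Take the breaking bond next.

A: The optimised structures show C4-Br9 measuring 1.98 Å at the path's start and a C4-Br9 distance of 2.44 Å in the transition structure. The forecast of 2.38 Å for C4-Br9 proved 0.06 Å too short.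

B: And the forming bond?

A: Computed, it has O5-C4 measuring 1.44 Å in the path's last minimum and an O5-C4 distance of 2.11 Å at the saddle. The guess of 2.03 Å for O5-C4 turned out 0.08 Å too short. The potential approximates ωB97M-V/def2-TZVPD.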